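Start with the drawing: `C[C:2]([CH3:8])=[C:5](C)[C:4](C#N)=[O:9]>>C[C:2](=[CH2:8])/[C:5](C)=[C:4](/C#N)[OH:9]`. C4 is a carbonyl carbon bearing O9 and a cyano group, and it is joined to C5. C5 carries a methyl group and is double-bonded to C2. C2 carries two methyl groups, and one of them, C8, holds H8. As drawn, from left to right, this step is a [1,5] sigmatropic shift of hydrogen from a methyl group, cis to the carbonyl group, to the oxygen of an enone or enal, giving a dienol. The reacting chain runs from C8 through C2, C5 and C4 to O9. The H8-C8 bond breaks and the H8-O9 bond forms. C8-C2 rises to a double bond, C5-C4 rises to a double bond, C2-C5 drops to a single bond and C4-O9 drops to a single bond. The product, `[CH2:8]=[C:2](C)/[C:5](C)=[C:4](\[OH:9])C#N`, now bears a methylene end at C8 and a hydroxyl group at C4. Gas phase, electronic energies, barriers from the reactant at its lowest located minimum; the geometries come from B3LYP-D3(BJ)/def2-SVP. The barrier of this step: 25.3 kcal/mol at B3LYP-D3(BJ)/def2-SVP; 26.2 kcal/mol at B3LYP-D3(BJ)/def2-TZVP; the move, +0.9 kcal/mol. Over 225 steps of the class, computed alike, that change has a median of +1.1 kcal/mol; its middle eight tenths run from +0.7 kcal/mol to +1.7 kcal/mol: this step lies inside that span. The barrier at B3LYP-D3(BJ)/def2-SVP with the class's median added came within 0.6 kcal/mol of the barrier at B3LYP-D3(BJ)/def2-TZVP in eight of ten or more of these steps: allow for as much on a next step of the class. This step's own barriers, 25.3 kcal/mol at B3LYP-D3(BJ)/def2-SVP and 26.2 kcal/mol at B3LYP-D3(BJ)/def2-TZVP, differ by 0.9 kcal/mol; the class's median added gives a sum of 26.4 kcal/mol, 0.2 kcal/mol away: within the allowance. This step is one of the 225 steps counted.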